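An ethyl group, a methyl group, a single hydrogen and a chlorine-bearing benzene ring sit on or next to the reacting atoms in `CC[C:1](=[O:3])/[CH:2]=[C:6](/C)[O:5][C:9](=O)c1ccccc1Cl>>CC/[C:1]([O:3][C:9](=O)c1ccccc1Cl)=[CH:2]/[C:6](C)=[O:5]`. The step drawn here, read from left to right, is a 1,5-shift of an acyl group between the two oxygens of an enol ester of a 1,3-dicarbonyl compound. In the reactant, C1 is a ketone carbon: it holds the ethyl group, a double bond to O3 and a single bond to C2. C2 carries one hydrogen and is joined by a double bond to C6. C6 holds the methyl group and the enol oxygen O5, and O5 is bonded to C9. C9 is the carbonyl carbon of the acyl group; besides O5 it holds its own carbonyl oxygen and the benzene ring, and the chlorine stands on the ring carbon adjacent to the one bonded to C9. In the product the two oxygens have exchanged their roles: O3 holds the acyl group, C1 with its ethyl group is the enol carbon, and C6 with its methyl group is the ketone carbon. Reactant and product are therefore both enol esters bearing a ketone carbonyl, and they differ in which of the two alkyl groups, ethyl or methyl, stands on the enol carbon. Two bonds to C9 are at stake: O3-C9 forms and O5-C9 breaks. The chain that links the two oxygens rearranges its bonds: C1-C2 rises to a double bond, C6-O5 rises to a double bond, O3-C1 drops to a single bond and C2-C6 drops to a single bond. That makes one bond formed, one broken and four changed in order. The ethyl group on C1, the methyl group on C6 and the hydrogen on C2 stay in place, and the carbonyl oxygen, benzene ring and chlorine of the acyl group stay as they are. C9 is the one carbon that changes its bonded neighbours. At the two ends of the path it is bonded to one oxygen of the chain: O5 in the reactant and O3 in the product. Energies are electronic, at B3LYP-D3(BJ)/def2-SVP in the gas phase, counted from the minimum at the reactant end of the path; how far a bond has come means the share made of its change in Wiberg bond order between the path's two ends. The barrier comes to 12.1 kcal/mol, the reaction energy to +0.5 kcal/mol. The saddle point in numbers: O3-C9 1.67 Å (bond order 0.54) and O5-C9 1.67 Å (bond order 0.54). At the saddle point the two forming and breaking bonds have come 50% of their way on the mean; its class, 73 steps computed alike, has a median of 50%, with eight of ten from 49% to 51%: this step lies at that median. Up to a reaction energy of +0.3 kcal/mol, their median, these steps make up the half with the lower reaction energies, with saddle points at a median of 50%; the other half at 51%: within a point of each other: in this class the two halves do not part; this step is of the half with the higher reaction energies. Taken class by class, 87 classes computed alike: the classes' saddle points lie at a median of 27% in the third with the most downhill median reaction energies (-107.9 kcal/mol to -31.5 kcal/mol), 39% in the middle third, 51% in the third at the uphill end (-9.5 kcal/mol to +39.7 kcal/mol); this step's class, at +0.3 kcal/mol, belongs to the last third; for related steps textbooks know this direction, the more downhill the earlier the saddle point, as the Hammond postulate. In this step's class the bonds have come within one point of the class's median in eight of ten or more of the steps: so much to allow for on a next step of the class.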